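How high is the barrier when this amide turns about its carbon-nitrogen bond? We put the molecule on the board: `CCn1nc[c:2]([NH:6][C:1]([C:4](Nc2ccc(Cl)cc2)=[O:5])=[O:8])[cH:3]1`. No bond forms or breaks: this is a turn about the bond from carbon to nitrogen of an N-aryl amide. The bond in question is C1-N6, and we mark it with an arrow. On the carbonyl end, C1 carries O8 and C4. C4 is itself a carbonyl carbon, with O5 and a second amide nitrogen that bears a chlorophenyl group, which gives us two carbonyl groups joined back to back. On the nitrogen end, N6 carries H6 and C2. C2 sits in a pyrazole ring, with C3 as one ring neighbour, and an ethyl group hangs on the ring nitrogen next to C3. Behind energies and coordinates stands the neural network potential OrbMol v2.

Before we read any numbers, we write our questions on the board. Which group faces O8 at each end of the motion? Does the bond C1-N6 stretch as it turns? Does N6 stay in one plane with its neighbours, or does it fold on the way up? Does H6 stay near O5? Does the link C1-C4 between the carbonyl groups hold still? Does the pyrazole ring keep its orientation or move along? And what does the end cost against the start?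

We take the two groups on N6 first. C2 and H6 trade places: C2 is on the side of O8 in the starting form, H6 in the final form. In the starting form the dihedral angle O8-C1-N6-H6 is about 180°, at the top of the barrier 67°, in the final form about 0°. The torsion angle O8-C1-N6-C2 is about 0° in the starting form, -60° at the top of the barrier and about -170° in the final form. At the top of the barrier both groups on N6 lean toward O8, one on each face of the carbonyl plane. Then we turn to the bond itself and its nitrogen. C1-N6 measures 1.42 Å at the top of the barrier, against 1.34 Å in the starting form and 1.35 Å in the final form. At the top of the barrier the angle sum at N6 comes to about 335°; it is 360° in the starting form and 359° in the final form. Next we look along the chain toward the second carbonyl group. At the top of the barrier the distance H6···O5 comes to 3.4 Å; it is 2.2 Å in the starting form and 3.9 Å in the final form. At the top of the barrier C1-C4 measures 1.55 Å; it is 1.54 Å in the starting form and 1.55 Å in the final form. In the starting form the departure from flat about C1-C4 is about 0°, at the top of the barrier about 0°, in the final form about 10°. That leaves the pyrazole ring on the far side of N6. The group joined through C2-N6 turns as well. At the top of the barrier the departure from flat about C2-N6 comes to about 70°; it is about 5° in the starting form and about 90° in the final form.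

The potential approximates ωB97M-V with def2-TZVPD. With the three shapes on the board, we turn to the energies and write them in one column. Barriers start from the first minimum, as gas-phase electronic energy, save where noted. The column opens with a climb of 26.0 kcal/mol in electronic energy to the saddle point, and beside it we set 24.8 kcal/mol as the free energy of activation at 298 K (low modes after Grimme). The path was traced from one initial conformer. The column continues with a barrier of 18.4 kcal/mol in electronic energy for the way back. The end lies 7.6 kcal/mol above the start in electronic energy. In free energy at 298 K, the end minus the start is 7.2 kcal/mol. A last line goes on the board beside the arrow on C1-N6. Just one of the two ways over the top was followed.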